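The forecaster could see the structures of the two molecules, the bonds that change, the level and the medium. It could see no number of the calculation. The step stood before it as drawn: `O=C(O)C[C:3](=[O:11])[OH:1].[O:4]=[CH:10][OH:8]>>O=C(O)C[C:3]([OH:11])=[O:1].[OH:4][CH:10]=[O:8]`.

The step drawn here, read from left to right, is a tautomerisation by a 1,3-proton shift over a carboxylic acid.

Partner A is `O=C(O)CC(=O)O`, which bears O1, C3, H1 and O11, and partner B is `O=CO`, which bears O4, H8, O8 and C10.

Which bonds have to change? On the left of the drawing H1 sits on O1 and H8 sits on O8. Two bonds must form, H1-O4 and O11-H8, and two must break, H1-O1 and H8-O8. Around C3, O1-C3 rises to a double bond and C3-O11 drops to a single bond. Around C10, C10-O8 rises to a double bond and O4-C10 drops to a single bond.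

How high should the barrier be? The forecaster reasoned that the two partners would first associate into a cyclic pair. It argued that this association would offset much of the intrinsic barrier of the proton motion. It expected that intrinsic barrier to be small and thought zero-point correction would lower it further. The forecaster expected the saddle point to end above the separated molecules.

What lengths should the moving hydrogens show? The forecaster thought partner A a somewhat stronger acid than partner B. It expected H1 to run slightly ahead of H8. It expected H8-O8 to be a little shorter than O11-H8.

Where should the saddle point lie along the path? The forecaster reasoned that the exchange was degenerate in character and expected a central saddle point.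

Now the calculation, beginning with the saddle point itself. It is a structure with a single imaginary frequency of 1283i cm-1, and the path has a single stage.

What has become of the bond forming on O11? The optimised structure has O11-H8 at 1.23 Å at the transition state. The forecast of 1.27 Å for O11-H8 came out 0.04 Å too long, which counts as a hit.

Next, the bond that H8 leaves. The path begins with H8-O8 at 1.01 Å at the reactant end of the path. The saddle point then holds H8-O8 at 1.19 Å at the transition state. The forecast of 1.16 Å for H8-O8 came out 0.03 Å too short, which counts as a hit.

And the other hydrogen? Around H1 the optimised structure has H1-O4 at 1.19 Å and H1-O1 at 1.24 Å.

How far have the bonds come in electronic terms? For this question, charges are IAO charges and bond orders are Wiberg bond orders in the IAO basis, at B3LYP-D3(BJ)/ma-def2-SVP (with p functions on hydrogen). The bond order of H1-O4 at the transition state, 0.45, and that of O11-H8, 0.41, are about the same. The bond order of H1-O1 at the transition state, 0.41, and that of H8-O8, 0.45, are about the same. Around C3 stand O1-C3 with a bond order of 1.43 at the transition state and C3-O11 with a bond order of 1.43. Around C10 stand C10-O8 with a bond order of 1.45 and O4-C10 with a bond order of 1.45. On average the four forming and breaking bonds stand at 50% of their change in bond order. The computed path also carries a synchronicity of 0.95 at the transition state. On the place of the saddle point along the path, the blind forecast that the transition state would be central holds: this is a central transition state.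

Does charge pass between the partners? H1 starts out with a charge of 0.36 e on H1 at the reactant end of the path and arrives at a charge of 0.34 e on H1 at the transition state. H8 starts out with a charge of 0.35 e on H8 at the reactant end of the path and arrives at a charge of 0.34 e on H8 at the transition state. Across the pair, partner A has taken up 0.03 e of charge at the transition state, and partner B has given up 0.03 e of charge at the transition state.

What remains is the energy. Barriers are counted from the separated molecules; unless something else is named they are given in electronic energy with zero-point energy, in a conductor-like polarizable continuum model of water, at ωB97M-V/def2-TZVP//B3LYP-D3(BJ)/ma-def2-SVP (with p functions on hydrogen); the geometries were optimised in that medium too. The two ends of the step are joined by a reaction energy in electronic energy with zero-point energy between the separate, relaxed molecules of the two sides at ωB97M-V/def2-TZVP//B3LYP-D3(BJ)/ma-def2-SVP (with p functions on hydrogen) in a conductor-like polarizable continuum model of water that comes to 0.0 kcal/mol.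

What does it cost to bring the partners into their saddle-point shapes? The electronic distortion energy of partner A at B3LYP-D3(BJ)/ma-def2-SVP (with p functions on hydrogen) in a conductor-like polarizable continuum model of water, 26.9 kcal/mol, is larger than that of partner B, 20.8 kcal/mol. Beside these costs stands an electronic interaction energy of -54.1 kcal/mol between the two distorted partners at the transition state at B3LYP-D3(BJ)/ma-def2-SVP (with p functions on hydrogen) in a conductor-like polarizable continuum model of water.

How high, then, is the saddle point? The calculation gives a barrier of 2.0 kcal/mol in electronic energy with zero-point energy above the complex of the two partners at ωB97M-V/def2-TZVP//B3LYP-D3(BJ)/ma-def2-SVP (with p functions on hydrogen) in a conductor-like polarizable continuum model of water. Beside it stands a barrier of -6.5 kcal/mol in electronic energy with zero-point energy above the separated molecules at ωB97M-V/def2-TZVP//B3LYP-D3(BJ)/ma-def2-SVP (with p functions on hydrogen) in a conductor-like polarizable continuum model of water. The blind forecast of 2.0 kcal/mol for the barrier in electronic energy with zero-point energy above the separated molecules at ωB97M-V/def2-TZVP//B3LYP-D3(BJ)/ma-def2-SVP (with p functions on hydrogen) in a conductor-like polarizable continuum model of water came out 8.5 kcal/mol too high. The minus sign means that the saddle point lies below the separated molecules, which first bind to a complex 8.5 kcal/mol below them.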